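The cyano member: `N#C/[CH:4]=[CH:9]/[CH:8]=[CH2:2].CC(C)[CH:3]=[O:1]>>CC(C)[C@@H:3]1[C@@H:4](C#N)[CH:9]=[CH:8][CH2:2][O:1]1`. The hydrogen member: `[CH2:4]=[CH:9][CH:8]=[CH2:2].CC(C)[CH:3]=[O:1]>>CC(C)[C@H:3]1[CH2:4][CH:9]=[CH:8][CH2:2][O:1]1`. The two reactions shown share their class: either one, taken from left to right as drawn, is a hetero-Diels-Alder reaction of a diene with a heterodienophile.

The aldehyde partner on the left-hand side is the same in the cyano member and the hydrogen member: C3 carries the isopropyl group and a double bond to O1. Beside it stands a chain of four carbons, C4, C9, C8 and C2, drawn with double bonds at C4-C9 and C8-C2 and a single bond at C9-C8. On the right-hand side of each reaction stands one molecule with a ring of six atoms: O1, C3, C4, C9, C8 and C2. Two bonds are new there, C4-C3 and C2-O1, and these close the ring. No pair of atoms loses its bond altogether. C3-O1 drops to a single bond, C4-C9 drops to a single bond and C8-C2 drops to a single bond, while C9-C8 rises to a double bond. The one group that is changed is the substituent on C4. In the cyano member, C4 bears the cyano group on both sides of the reaction; in the hydrogen member, a hydrogen atom stands in that position on both sides. The group sits directly on an atom whose bonds change: C4, which on the right-hand side is bonded to C3 in the ring.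

Lower means more negative or less positive, and a lower member is named only where the two differ by more than 1.0 kcal/mol; what is compared throughout is the electronic reaction energy at B3LYP-D3(BJ)/def2-SVP; in the solvent model no structure is relaxed again: reactants and products stand as optimised in the gas phase; right-hand side less left-hand side, taken between the separate, relaxed molecules of the two sides: that is either member's reaction energy. In the gas phase, -21.6 kcal/mol is computed as the reaction energy of the cyano member, -25.9 kcal/mol as that of the hydrogen member; the difference comes to 4.3 kcal/mol, and the lower value belongs to the hydrogen member. In a conductor-like polarizable continuum model of toluene the cyano member shows a reaction energy of -19.8 kcal/mol, the hydrogen member one of -24.3 kcal/mol, so that the hydrogen member lies 4.5 kcal/mol lower. On paper, the hydrogen member's reaction forwards and the cyano member's backwards add up to an exchange, whose energy is the hydrogen member's reaction energy less the cyano member's. The cyano member's reaction energy shifts by +1.8 kcal/mol between the gas phase and the conductor-like model of toluene; the hydrogen member's shifts by +1.6 kcal/mol; the difference between the two changes by 0.2 kcal/mol, from -4.3 kcal/mol to -4.5 kcal/mol. From 470 reactions of this class 479 pairs were formed and counted: this change of medium shifts a reaction energy by 1.1 kcal/mol and the difference within a pair by 0.3 kcal/mol, median sizes; in eight pairs out of ten the difference changes by at most 0.7 kcal/mol; a lower member is named in the gas phase in 337 pairs; in the conductor-like model of toluene that member stays lower in 324, gives way in none, and the call is too close in 13; this pair was itself counted. Looking ahead to the next pair of this class, take the difference as it stands in the gas phase and use that value in the conductor-like model of toluene: eight pairs out of ten stay within 0.7 kcal/mol; in 324 of the 337 ranked pairs the lower member stays the same; single reaction energies are shifted at least twice as much, 1.1 kcal/mol against 0.3 kcal/mol in the median; what is measured is the change of medium, not the error of the continuum model. The rule, applied to this pair, misses by 0.2 kcal/mol, within the 0.7 kcal/mol allowed; in the gas phase as in the conductor-like model of toluene, the lower reaction energy belongs to the hydrogen member.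

How often such an estimate holds was counted on some computed cases of the class; for further cases it may hold less often.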